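`COC(=O)[C:5]1=[C:4](C(F)(F)F)[N:1](C)[C:10](=[O:7])[C:6]1=O>>COC(=O)[C:5](/[C:4](C(F)(F)F)=[N:1]/C)=[C:6]=O.[C-:10]#[O+:7]`

`COC(=O)[C:5]1=[C:4](Br)[N:1](C)[C:10](=[O:7])[C:6]1=[O:9]>>COC(=O)[C:5](/[C:4](Br)=[N:1]/C)=[C:6]=[O:9].[C-:10]#[O+:7]`

Read from left to right, both reactions drawn here are of one class: each is a loss of carbon monoxide from a pyrrole-2,3-dione to an imidoylketene.

Same in the trifluoromethyl member and the bromo member: the ring and all but one of its groups. Each reactant has a five-membered ring of four carbons and one nitrogen, with one carbon-carbon double bond and two neighbouring carbonyl groups. Going round by label: N1 carries a methyl group and is bonded to C10 and C4; C10 holds O7 as a carbonyl and is bonded to C6, the other carbonyl carbon; C6 is bonded to C5; C5 carries the methyl ester group and has a double bond to C4.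

Two bonds break, N1-C10 and C10-C6, and these are the two ring bonds of C10. C10 and O7 leave as carbon monoxide, a product of both members. No bond forms between atoms that were unconnected. The ring opens to a chain: N1-C4 rises to a double bond, C5-C4 drops to a single bond, and C6-C5 rises to a double bond; in the carbon monoxide, C10-O7 rises to a triple bond. The other product is the imidoylketene, where C5 carries the ester group, the ketene carbon C6 with its oxygen, and the imine carbon C4.

The one changed group sits on C4: a trifluoromethyl group in the trifluoromethyl member, a bromine atom in the bromo member. C4 is in neither broken bond. It is directly bonded to N1, one end of the broken N1-C10, and the group stays on C4 in the imidoylketene.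

All barriers here are electronic energies from one level, B3LYP-D3(BJ)/def2-SVP; each structure is the one optimised in the gas phase, with the solvent model added by a single-point calculation; two barriers that lie 1.0 kcal/mol or less apart count as too close to call; for either member a barrier is the height above the reactant at its lowest located minimum.

The trifluoromethyl member's barrier stands at 43.3 kcal/mol and the bromo member's at 41.0 kcal/mol in the gas phase: the two lie 2.3 kcal/mol apart, and the bromo member has the lower barrier.

In a conductor-like polarizable continuum model of toluene, the trifluoromethyl member has a barrier of 45.3 kcal/mol and the bromo member one of 43.7 kcal/mol; between the two lies a gap of 1.6 kcal/mol, the bromo member being the lower.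

Going from the gas phase to the conductor-like model of toluene, the barrier of the trifluoromethyl member moves by +2.0 kcal/mol, that of the bromo member by +2.7 kcal/mol; with its sign, as the bromo member's barrier less the trifluoromethyl member's, the gap reads -2.3 kcal/mol and then -1.6 kcal/mol: a move of 0.7 kcal/mol.

Across 202 counted pairs of 139 reactions in this class, 2.7 kcal/mol is the median size of a barrier's move and 0.4 kcal/mol that of a gap's; eight of ten gaps move by 0.9 kcal/mol or less; 139 of the pairs have a gap that is called in the gas phase: in the conductor-like model of toluene the order is kept in 134 of these, turned round in none and too close to call in 5; the count takes in this pair too.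

When a further pair of the class is taken up, the gap in the conductor-like model of toluene is usually found within 0.9 kcal/mol of the gap in the gas phase; a barrier by itself moves by 2.7 kcal/mol in the median, at least twice as far as a gap (0.4 kcal/mol); the 0.9 kcal/mol comes from the spread of the gaps' moves and says nothing of the error of the continuum model.

With 0.7 kcal/mol, the move of this pair's gap lies within the allowance of 0.9 kcal/mol; the pair's order holds: the bromo member has the lower barrier in the gas phase and in the conductor-like model of toluene.

How often such an estimate holds was counted on some computed cases of the class; for further cases it may hold less often.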